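Take a look at the drawing before anything else: `CC(=O)O/[CH:2]=[CH:1]/[CH:3]=[CH:7]/C.FC[CH:6]=[O:5]>>CC(=O)O[C@@H:2]1[CH:1]=[CH:3][C@H:7](C)[O:5][C@H:6]1CF`. What sits on the reacting atoms? C2 carries the oxygen of an acetoxy group and C7 carries a methyl group. C6 is the aldehyde carbon, double-bonded to O5 and joined to a carbon that holds a fluorine. Two bonds form, C2-C6 and C7-O5, and the product ring has six atoms.

Now the one change. The second member replaces the aldehyde `[O:5]=[CH:6]CF` by `[O:5]=[CH:6]CC(F)F`, and the diene `C/C=C/C=C/OC(C)=O` stays the same. Where do you find the difference? Look at the carbon joined to C6: it holds a fluorine in the fluoro member and a difluoromethyl group in the difluoromethyl member.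

What would you predict from the structures alone? The forecaster reasoned that the influence should pass through the bonds, over the methylene carbon. It reasoned that two fluorines should pull on electrons harder than one, which is mistaken here: the single fluorine sits closer to C6 and pulls on it harder. On that mistaken premise, the difluoromethyl aldehyde would have the more electrophilic C6 and a lower-lying accepting orbital. That would strengthen the interaction with the diene and give the difluoromethyl member the lower barrier. The forecaster guessed a size for that gap too.

First the convention: unless something else is named, barriers are counted from the separated molecules and given in electronic energy, in the gas phase, at ωB97M-V/def2-TZVP//B3LYP-D3(BJ)/def2-SVP. The members are compared by their exo transition states, and the endo ones are left out. The blind forecast that the difluoromethyl member would have the lower barrier does not hold: the barrier in electronic energy above the separated molecules at ωB97M-V/def2-TZVP//B3LYP-D3(BJ)/def2-SVP in the gas phase for the fluoro member, 21.2 kcal/mol, is lower than that for the difluoromethyl member, 22.3 kcal/mol. As to the size of the gap, the blind forecast of 1.5 kcal/mol for the gap by which the difluoromethyl member would lie below the other, both barriers taken in electronic energy above the separated molecules at ωB97M-V/def2-TZVP//B3LYP-D3(BJ)/def2-SVP in the gas phase, came out 2.6 kcal/mol too large. In the calculation, the barrier in electronic energy above the separated molecules at ωB97M-V/def2-TZVP//B3LYP-D3(BJ)/def2-SVP in the gas phase of the difluoromethyl member lies 1.1 kcal/mol above that of the fluoro member.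

Now go to the transition states. Back to where the change sits: on the carbon joined to C6. The bond to ask about next is C2-C6, and then C7-O5. How long are they, how far have they come, and how evenly do they form? Here bond orders are Wiberg bond orders in the IAO basis, at B3LYP-D3(BJ)/def2-SVP. The two members are about the same in the C2-C6 distance, the C7-O5 distance, the mean share of their change in bond order that the two forming bonds have made and the synchronicity, all at the transition state. And where on the path does the saddle point stand? For that, the transition state is central in both members.

Where does the step end? The reaction energy in electronic energy between the separate, relaxed molecules of the two sides at ωB97M-V/def2-TZVP//B3LYP-D3(BJ)/def2-SVP in the gas phase for the fluoro member, -29.3 kcal/mol, and that for the difluoromethyl member, -30.1 kcal/mol, are about the same.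

Finally, look at the barriers from the method that built the geometries: the barrier in electronic energy above the separated molecules at B3LYP-D3(BJ)/def2-SVP in the gas phase for the difluoromethyl member, 17.5 kcal/mol, is higher than that for the fluoro member, 14.6 kcal/mol.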